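`C1C[C:4](=[CH2:5])[C:7]1=[CH2:3].FC(F)[CH:6]=[O:2]`

Six atoms, C3, C7, C4, C5, O2 and C6, form the ring of reacting atoms at the saddle point of the step `C1C[C:4](=[CH2:5])[C:7]1=[CH2:3].FC(F)[CH:6]=[O:2]>>FC(F)[C@@H:6]1[CH2:3][C:7]2=[C:4](CC2)[CH2:5][O:2]1`. The step drawn here, read from left to right, is a hetero-Diels-Alder reaction of a diene with a heterodienophile.

The diene `[CH2:3]=[C:7]1CC[C:4]1=[CH2:5]` is a four-membered ring with a methylene end on each of two neighbouring ring carbons: C3 on C7 and C5 on C4. The aldehyde `[O:2]=[CH:6]C(F)F` carries a difluoromethyl group on its carbonyl carbon C6, and O2 is its oxygen. Reading the two sides of the drawing, C3-C6 forms at the carbon end of the aldehyde and C5-O2 forms at its oxygen end. C6-O2 drops to a single bond, C3-C7 and C4-C5 each drop to a single bond, and C7-C4 rises to a double bond. The product `FC(F)[C@@H]1CC2=C(CC2)CO1` holds a new six-membered ring that contains one oxygen and shares an edge with the old four-membered ring. The saddle point of this step is endo, with difluoromethyl as the reference group.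

The saddle point and the minima on both sides were optimised at B3LYP-D3(BJ)/def2-SVP, and every other level is a single point on those structures. How high is the barrier at the level of the geometry, and what does each other level give for the same saddle point? Unless the sentence names something else, read every energy as electronic energy at B3LYP-D3(BJ)/def2-SVP in the gas phase and every barrier as measured from the separated molecules. The calculation finds a 12.5 kcal/mol barrier above the separated molecules, in electronic energy at B3LYP-D3(BJ)/def2-SVP in the gas phase. The first single point yields a 19.2 kcal/mol barrier above the separated molecules, in electronic energy at B3LYP/6-31G(d)//B3LYP-D3(BJ)/def2-SVP in the gas phase. Next in line stands an 11.7 kcal/mol barrier above the separated molecules, in electronic energy at B3LYP-D3(BJ)/6-31G(d)//B3LYP-D3(BJ)/def2-SVP in the gas phase. The third single point brings a 17.9 kcal/mol barrier above the separated molecules, in electronic energy at M06-2X/def2-TZVP//B3LYP-D3(BJ)/def2-SVP in the gas phase. The last one comes to an 18.6 kcal/mol barrier above the separated molecules, in electronic energy at ωB97M-V/def2-TZVP//B3LYP-D3(BJ)/def2-SVP in the gas phase.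

What separates the two sides of the step once the product has formed? The level of the geometry assigns a reaction energy that comes to -29.7 kcal/mol between the separate, relaxed molecules of the two sides, in electronic energy at B3LYP-D3(BJ)/def2-SVP in the gas phase. The first single point yields a reaction energy that comes to -24.6 kcal/mol between the separate, relaxed molecules of the two sides, in electronic energy at B3LYP/6-31G(d)//B3LYP-D3(BJ)/def2-SVP in the gas phase. The second brings a reaction energy that comes to -29.7 kcal/mol between the separate, relaxed molecules of the two sides, in electronic energy at B3LYP-D3(BJ)/6-31G(d)//B3LYP-D3(BJ)/def2-SVP in the gas phase. The third returns a reaction energy that comes to -31.9 kcal/mol between the separate, relaxed molecules of the two sides, in electronic energy at M06-2X/def2-TZVP//B3LYP-D3(BJ)/def2-SVP in the gas phase. The fourth arrives at a reaction energy that comes to -30.3 kcal/mol between the separate, relaxed molecules of the two sides, in electronic energy at ωB97M-V/def2-TZVP//B3LYP-D3(BJ)/def2-SVP in the gas phase.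

How far, then, does each barrier stand from that of the level of the geometry? Taking the single points in the same order, set against B3LYP-D3(BJ)/def2-SVP, B3LYP/6-31G(d)//B3LYP-D3(BJ)/def2-SVP raises the barrier, counted from the separated molecules, by 6.7 kcal/mol; both barriers are in electronic energy in the gas phase. For the second of them, set against B3LYP-D3(BJ)/def2-SVP, B3LYP-D3(BJ)/6-31G(d)//B3LYP-D3(BJ)/def2-SVP moves the barrier, counted from the separated molecules, by 0.8 kcal/mol: the two values count as about the same; both barriers are in electronic energy in the gas phase. The third gives this comparison: set against B3LYP-D3(BJ)/def2-SVP, M06-2X/def2-TZVP//B3LYP-D3(BJ)/def2-SVP raises the barrier, counted from the separated molecules, by 5.4 kcal/mol; both barriers are in electronic energy in the gas phase. Finally, set against B3LYP-D3(BJ)/def2-SVP, ωB97M-V/def2-TZVP//B3LYP-D3(BJ)/def2-SVP raises the barrier, counted from the separated molecules, by 6.1 kcal/mol; both barriers are in electronic energy in the gas phase.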